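Start with the frontier orbitals of the two molecules you have in front of you: partner A is `O=[C:7]=[C:6](Cl)Cl`, which bears C6 and C7, and partner B is `[CH:2]#[C:5]C(F)F`, which bears C2 and C5. Partner A has the HOMO of partner A at -6.5 eV at B3LYP-D3(BJ)/def2-SVP and the LUMO of partner A at -2.6 eV at B3LYP-D3(BJ)/def2-SVP. Partner B has the HOMO of partner B at -8.5 eV at B3LYP-D3(BJ)/def2-SVP and the LUMO of partner B at -0.1 eV at B3LYP-D3(BJ)/def2-SVP. Which pairing of a filled with an empty orbital lies closer? The gap from the HOMO of partner B to the LUMO of partner A at B3LYP-D3(BJ)/def2-SVP, 5.9 eV, is smaller than the gap from the HOMO of partner A to the LUMO of partner B at B3LYP-D3(BJ)/def2-SVP, 6.4 eV.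

Now look at what the two molecules turn into. Here is the step as drawn: `O=[C:7]=[C:6](Cl)Cl.FC(F)[C:5]#[CH:2]>>O=[C:7]1[C:6](Cl)(Cl)[C:5](C(F)F)=[CH:2]1`. As drawn, from left to right, this step is a [2+2] cycloaddition of a ketene with an alkyne to a cyclobutenone. Read the atoms off the drawing. C6 carries two chlorine atoms, C7 carries the oxygen, C5 carries the difluoromethyl group and C2 carries a hydrogen. Two bonds form, C6-C5 and C7-C2. C6-C7 drops to a single bond, and C2-C5, drawn triple, ends up drawn double. The ring in the product has four members. So what do you ask? Do the two new bonds grow in the same rhythm? Where between reactants and product does the saddle point lie? What does the climb cost, and where does the step end?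

For the bond-by-bond view you need one convention: the bond orders are of Wiberg's kind, in the IAO basis, at B3LYP-D3(BJ)/def2-SVP. Take the lengths: the transition state has lengths of 2.87 Å for C6-C5 and 1.79 Å for C7-C2 at the transition state. How much is still to come? Compare the finished ring, with C7-C2 at 1.50 Å at the product end of the path and C6-C5 at 1.51 Å. Which of the two has come further in bonding terms? C7-C2 has made 49% of its change in bond order at the transition state, and C6-C5 has made 12% of its change in bond order. Along the path C6-C5 lags behind C7-C2. Is there an intermediate on the way? The path runs in two stages through a single transition state, with no minimum between them. And the position on the path? On average the two forming bonds stand at 30% of their change in bond order at the transition state, and this is an early transition state.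

How high is the pass, then? The setting, unless another is named: electronic energy with zero-point energy, ωB97M-V/def2-TZVP//B3LYP-D3(BJ)/def2-SVP, the gas phase, with a barrier measured from the separated molecules. The climb comes out as a barrier of 22.5 kcal/mol at ωB97M-V/def2-TZVP//B3LYP-D3(BJ)/def2-SVP in the gas phase, in electronic energy with zero-point energy, above the separated molecules. What does bending each partner into shape cost? The electronic distortion energy of partner B at B3LYP-D3(BJ)/def2-SVP in the gas phase, 5.8 kcal/mol, is smaller than that of partner A, 23.7 kcal/mol. The 23.7 kcal/mol of electronic energy to distort partner A, the 5.8 kcal/mol of electronic energy to distort partner B and the electronic interaction energy of -14.9 kcal/mol between them add up to the barrier of 14.6 kcal/mol in electronic energy above the separated molecules at B3LYP-D3(BJ)/def2-SVP in the gas phase. And where does the step end? It closes with a reaction energy of -52.2 kcal/mol at ωB97M-V/def2-TZVP//B3LYP-D3(BJ)/def2-SVP in the gas phase, in electronic energy with zero-point energy, between the separate, relaxed molecules of the two sides.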